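`COC(OC)[B@@H-:5](C)[N+:9](C)=[CH2:4]`

In the reactant, boron B5 carries four groups: a methyl group, a dimethoxymethyl group, the hydrogen H5 and the nitrogen N9. N9 in turn bears a methyl group and, through a double bond, the methylene carbon C4. B5 and C4 are therefore both attached to N9. The formal charges are negative on B5 and positive on N9. The reaction as drawn is `COC(OC)[B@@H-:5](C)[N+:9](C)=[CH2:4]>>COC(OC)[B:5](C)[N:9](C)[CH3:4]`. The step drawn here, read from left to right, is a hydride shift from boron to carbon in the Lewis adduct of a borane and an imine. The step starts from the Lewis adduct of the borane and the imine, and the B-N bond stays; the saddle point and the path are computed here for that adduct alone, in the gas phase. Reading the two sides against each other, B5-H5 breaks, H5-C4 forms and C4-N9 drops to a single bond. On the right, B5 and N9 carry no formal charge, B5 has three neighbours, and C4 has become a methyl group on N9.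

How high is the saddle point between these two sides? From which minimum is that height counted? How far does the number move when the structures stay and the energy method changes? Unless something else is named, barriers are counted from the reactant at its lowest located minimum and given in electronic energy, in the gas phase, at ωB97M-V/def2-TZVP//B3LYP-D3(BJ)/def2-SVP. On that count, the shift of H5 from B5 to C4 has a barrier that comes to 31.1 kcal/mol above the reactant at its lowest located minimum, in electronic energy at ωB97M-V/def2-TZVP//B3LYP-D3(BJ)/def2-SVP in the gas phase.

A second starting point lies on the path itself. Traced from the saddle point toward the reactant side, the path ends in a minimum of its own. The same saddle point carries a barrier that comes to 28.8 kcal/mol above the minimum at the reactant end of the path, in electronic energy at ωB97M-V/def2-TZVP//B3LYP-D3(BJ)/def2-SVP in the gas phase.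

Next, the energy method changes while the geometries stay. Keeping the structures of the saddle point and of the minima on both sides as B3LYP-D3(BJ)/def2-SVP gave them, the barrier in electronic energy above the reactant at its lowest located minimum in the gas phase is 32.1 kcal/mol at B3LYP-D3(BJ)/def2-SVP, 32.0 kcal/mol at B3LYP-D3(BJ)/6-31G(d), 30.5 kcal/mol at PBE0-D3(BJ)/def2-SVP and 31.1 kcal/mol at ωB97M-V/def2-TZVP. Two of these values can be held against the method that produced the geometries. The first comparison keeps the functional and changes the basis set. Going from B3LYP-D3(BJ)/def2-SVP to B3LYP-D3(BJ)/6-31G(d)//B3LYP-D3(BJ)/def2-SVP, in electronic energy in the gas phase, moves the barrier, counted from the reactant at its lowest located minimum, by 0.1 kcal/mol: the two values count as about the same. The second keeps the basis set and changes the functional. Going from B3LYP-D3(BJ)/def2-SVP to PBE0-D3(BJ)/def2-SVP//B3LYP-D3(BJ)/def2-SVP, in electronic energy in the gas phase, lowers the barrier, counted from the reactant at its lowest located minimum, by 1.6 kcal/mol.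

What remains is the energy of the far end of the path, the product with its neutral boron and nitrogen. The step has a reaction energy that comes to -30.8 kcal/mol between the minima at the two ends of the path, in electronic energy at B3LYP-D3(BJ)/def2-SVP in the gas phase. The path has a reaction energy that comes to -29.6 kcal/mol between the minima at the two ends of the path, in electronic energy at ωB97M-V/def2-TZVP//B3LYP-D3(BJ)/def2-SVP in the gas phase.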